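The problem as set: `C[N:3](C)[C:2](C)(C)C.C[CH:1]=[O:5]>>C[C@H:1]([O:5][C:2](C)(C)C)[N:3](C)C`. How high is the barrier, and what is the reaction energy? I take the convention as given below.

The energies are electronic energies at B3LYP-D3/TZVP in the gas phase, each side as the set optimised it, each molecule on its own: the energies and the saddle point come from the RGD1 data set, which assigned the saddle point to this reaction with a trained classifier and reports no path followed from it at a DFT level. Ours are the bond orders (Wiberg, IAO basis) and the IAO charges, at B3LYP-D3(BJ)/def2-SVP on the set's geometries.

I read the structures. One reactant is an amine whose nitrogen N3 carries two methyl groups and the tertiary carbon C2. The other is an aldehyde, C1 double-bonded to O5. In the product N3 sits on C1 and C2 sits on O5. So N3-C1 forms, C2-O5 forms, and C2-N3 breaks. The C1-O5 bond drops to a single bond. The reacting atoms form a ring of four atoms at the transition state. I commit to that.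

Now an estimate from the structures alone. The forecaster reasoned that a four-membered ring forces poor angles for both the attack at C1 and the departure of C2. It reasoned that O5 cannot approach C2 from behind, so C2 would have to flatten and turn cationic. The forecaster thought that only the three methyl groups on C2 would relieve that charge. With nothing around to support separated charge, a costly climb was expected. For the geometry the forecaster pictured N3 largely bonded to C1, and it pictured C2 far gone from N3.

How high, then? The computed saddle point stands at a barrier of 50.5 kcal/mol above the separate reactants. The blind forecast of 40.0 kcal/mol for the barrier was 10.5 kcal/mol too low.

What about the geometry? The optimised saddle point has 1.51 Å for N3-C1 and 2.44 Å for C2-O5 and 2.45 Å for C2-N3 at the transition state. On the new nitrogen bond: the forecast of 1.85 Å for N3-C1 was 0.34 Å too long. The forecast of 2.35 Å for C2-N3 was 0.10 Å too short, which counts as a hit.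

How far has each bond come? N3-C1 has made 88% of its change in bond order, and C2-O5 has made 31% of its change in bond order. For the breaking bond, C2-N3 has made 72% of its change in bond order.

What does the whole step give or cost? The calculation gives a reaction energy of -11.0 kcal/mol. The way back has a reverse barrier of 61.5 kcal/mol above the product.

The answer: a barrier of 50.5 kcal/mol above the separate reactants at B3LYP-D3/TZVP; a reaction energy of -11.0 kcal/mol at B3LYP-D3/TZVP.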